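Notes to self on what "the barrier" means for this cycloaddition. Start with the drawn structures. The diene `[CH2:1]=[CH:2]/[CH:9]=[CH:8]/F` carries a fluorine on C8 and nothing but hydrogens on C9, C2 and C1. The alkene partner `[CH2:3]=[CH:7]C(=O)C(F)(F)F` has a plain methylene end at C3, and C7 bears the carbonyl group, which in turn bears the trifluoromethyl group. Two new bonds are needed: C1-C7 forms and C8-C3 forms. C2-C9 rises to a double bond while C1-C2, C8-C9 and C3-C7 drop to single bonds, so a cyclohexene is left, `O=C([C@H]1CC=C[C@@H](F)C1)C(F)(F)F`. At the saddle point the reacting atoms make a ring of six atoms, endo, with the ketone's carbonyl group s-cis to the reacting C3-C7 double bond.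

Now the estimate from structures alone. The forecaster reasoned that the trifluoromethyl ketone should make the alkene a very willing partner, which would pull the barrier to the low side for a cycloaddition of this kind. It thought that the fluorine on the diene end and the need to reach the s-cis diene would add a bit back. For the reaction energy the forecaster argued that trading two pi bonds for two sigma bonds in an unstressed six-membered ring should release a lot of energy. It expected the ketone's lost conjugation to take some of that away.

Convention for everything below: the level is ωB97M-V/def2-TZVP//B3LYP-D3(BJ)/def2-SVP in the gas phase and the energies are given in electronic energy, unless something else is named; a barrier is counted from the separated molecules. For the climb to the saddle point the calculation gives a barrier of 13.1 kcal/mol in electronic energy above the separated molecules at ωB97M-V/def2-TZVP//B3LYP-D3(BJ)/def2-SVP in the gas phase. On the barrier: the blind forecast of 17.0 kcal/mol for the barrier in electronic energy above the separated molecules at ωB97M-V/def2-TZVP//B3LYP-D3(BJ)/def2-SVP in the gas phase came out 3.9 kcal/mol too high. The product side comes out with a -47.4 kcal/mol reaction energy in electronic energy between the separate, relaxed molecules of the two sides at ωB97M-V/def2-TZVP//B3LYP-D3(BJ)/def2-SVP in the gas phase. The blind forecast of -38.0 kcal/mol for the reaction energy in electronic energy between the separate, relaxed molecules of the two sides at ωB97M-V/def2-TZVP//B3LYP-D3(BJ)/def2-SVP in the gas phase came out 9.4 kcal/mol too high.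

Next question: from where is the climb counted? The two partners can form a complex on the way, and from that zero the same saddle point has a barrier of 15.2 kcal/mol in electronic energy above the complex of the two partners at ωB97M-V/def2-TZVP//B3LYP-D3(BJ)/def2-SVP in the gas phase. At the geometry's own level, counted from the complex of the two partners the barrier in electronic energy at B3LYP-D3(BJ)/def2-SVP in the gas phase is 4.4 kcal/mol higher than counted from the separated molecules. Keep basis-set superposition in mind: with a double-zeta basis, partners that sit close use each other's basis functions, so the complex and the saddle point both come out a few kcal/mol too low relative to the separated molecules.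

Last, the same structures with other functionals and basis sets: keeping the structures of the saddle point and of the minima on both sides as B3LYP-D3(BJ)/def2-SVP gave them, the barrier in electronic energy above the separated molecules in the gas phase is 5.8 kcal/mol at B3LYP-D3(BJ)/def2-SVP, 5.4 kcal/mol at B3LYP-D3(BJ)/6-31G(d), 8.0 kcal/mol at M06-2X/6-31G(d), 14.3 kcal/mol at ωB97X-D/def2-TZVP and 13.1 kcal/mol at ωB97M-V/def2-TZVP. Shifts against the geometry's own level, one at a time. Swapping the basis only: in electronic energy in the gas phase, the change from B3LYP-D3(BJ)/def2-SVP to B3LYP-D3(BJ)/6-31G(d)//B3LYP-D3(BJ)/def2-SVP moves the barrier, counted from the separated molecules, by 0.4 kcal/mol, which counts as about the same. Another functional in the small basis: in electronic energy in the gas phase, the change from B3LYP-D3(BJ)/def2-SVP to M06-2X/6-31G(d)//B3LYP-D3(BJ)/def2-SVP raises the barrier, counted from the separated molecules, by 2.2 kcal/mol. And with the triple-zeta set, in electronic energy in the gas phase, the change from B3LYP-D3(BJ)/def2-SVP to ωB97X-D/def2-TZVP//B3LYP-D3(BJ)/def2-SVP raises the barrier, counted from the separated molecules, by 8.5 kcal/mol.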